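`c1ccc([C:2]2=[CH:3][C:4](=[O:9])[C:10](=[O:5])[O:6]2)c(C2OCCO2)c1`

Both reactions start from the same five-membered ring, built from C2, C3, C4, C10 and O6, with an oxo group on C4 and one on C10 and an aryl ring on C2. In both, C10 departs with O5 as carbon monoxide, and the ring opens to a chain with a ketone at C2 and a ketene at C3 and C4. Two bonds break, O6-C10 and C10-C4. O6-C2 rises to a double bond, C4-C3 rises to a double bond, C10-O5 rises to a triple bond, and C3-C2 drops to a single bond.

What differs is one group on the aryl ring. The 1,3-dioxolan-2-yl member is `[O:9]=[C:4]1[CH:3]=[C:2](c2ccccc2C2OCCO2)[O:6][C:10]1=[O:5]`, the 4-cyanophenyl member `N#Cc1ccc(-c2ccccc2[C:2]2=[CH:3][C:4](=[O:9])[C:10](=[O:5])[O:6]2)cc1`. In each, the group stands on the ring carbon next to the one that bears C2. It therefore sits on no atom that gains or loses a bond, and next to none: it is further off. Does a group in this position change the barrier? And does it change the way the ring comes apart?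

For the energies, barriers are counted from the reactant at its lowest located minimum; unless something else is named they are given in electronic energy, in the gas phase, at ωB97M-V/def2-TZVP//B3LYP-D3(BJ)/def2-SVP. With the one group exchanged, from the 1,3-dioxolan-2-yl member to the 4-cyanophenyl member the barrier in electronic energy above the reactant at its lowest located minimum at ωB97M-V/def2-TZVP//B3LYP-D3(BJ)/def2-SVP in the gas phase goes down by 2.0 kcal/mol, from 29.1 kcal/mol to 27.1 kcal/mol.

Now the transition state of each member. O6 is bonded to C2, the reacting atom that carries the aryl ring. The next bond to ask about is O6-C10, then C10-C4. How far has each come? The bond orders are of Wiberg's kind, in the IAO basis, at B3LYP-D3(BJ)/def2-SVP. The calculation finds that at the transition state of the 1,3-dioxolan-2-yl member, C10-C4 is less advanced than O6-C10. In the other member, O6-C10 is further along than C10-C4 at the transition state of the 4-cyanophenyl member.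

How do the members compare in the extent of these changes? The two members are about the same in the mean share of their change in bond order that the two breaking bonds have made, the share of its change in bond order that O6-C10 has made, the share of its change in bond order that C10-C4 has made and the synchronicity, all at the transition state.

Where on the path does the saddle point stand? The transition state is late in both members.

Where does the step end? The open chain and carbon monoxide stand apart as separate molecules, and the reaction energy in electronic energy between the separate, relaxed molecules of the two sides at ωB97M-V/def2-TZVP//B3LYP-D3(BJ)/def2-SVP in the gas phase for the 1,3-dioxolan-2-yl member, 14.4 kcal/mol, is higher than that for the 4-cyanophenyl member, 12.5 kcal/mol.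

A last look at the two barriers, with the method behind the geometries: the barrier in electronic energy above the reactant at its lowest located minimum at B3LYP-D3(BJ)/def2-SVP in the gas phase for the 1,3-dioxolan-2-yl member, 29.9 kcal/mol, is higher than that for the 4-cyanophenyl member, 27.4 kcal/mol.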